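Question: which bonds change between the labelled atoms in `CC(C)(C)/[CH:3]=[CH:7]/[CH2:8][B:6]1OCCO1>>CC(C)(C)[C@H:3]([CH:7]=[CH2:8])[B:6]1OCCO1`, and what barrier does the calculation give for this step?

The step drawn here, read from left to right, is a 1,3-borotropic shift of an allylboron compound.

The bond to be made is B6-C3, and the bond to be broken is B6-C8. In the same step, C8-C7 rises to a double bond and C7-C3 drops to a single bond. All of these changes lie within one neutral molecule, and no hydrogen changes its carbon.

In the reactant, C3 and C7 are joined by a double bond drawn trans: the tert-butyl group on C3 and the methylene carbon C8 on C7 lie on opposite sides of it. C3 carries one hydrogen beside the tert-butyl group, whose quaternary carbon bears three methyl groups. C7 carries one hydrogen. C8 carries two hydrogens and is singly bonded to the boron atom B6. B6 has three neighbours: C8 and two oxygen atoms. Those two oxygens belong with B6 to a five-membered ring, closed by two methylene carbons, and none of the ring's bonds stands among the changes. No formal charge is drawn on any atom, and the reactant has no stereocentre.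

In the product, C3 is a stereocentre, drawn as a single configuration, and bears hydrogen, the tert-butyl group, B6 and C7. C7 and C8 now form a terminal vinyl group.

Both barriers are electronic energies in the gas phase, counted from the reactant at its lowest located minimum, on geometries from B3LYP-D3(BJ)/def2-SVP.

Between M06-2X/def2-TZVP and ωB97M-V/def2-TZVP this step's barrier moves by +1.5 kcal/mol: from 38.7 kcal/mol to 40.2 kcal/mol.

Over 87 steps of the class, computed alike, that change has a median of +1.6 kcal/mol; its middle eight tenths run from +1.2 kcal/mol to +1.8 kcal/mol: this step lies inside that span.

A next step of this class computed alike: its barrier at M06-2X/def2-TZVP plus the class's median, give or take 0.4 kcal/mol, is what to expect at ωB97M-V/def2-TZVP: it held in eight of ten or more of these steps.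

This step's own sum, 40.3 kcal/mol, misses its barrier at ωB97M-V/def2-TZVP by 0.1 kcal/mol: within the allowance; taken as it is, the barrier at M06-2X/def2-TZVP misses that at ωB97M-V/def2-TZVP by 1.5 kcal/mol; this step is itself among the 87 steps counted.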